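Start at the reactant end of the path, on the left of this scheme: `COC(=O)c1ccc([C:9]#[N+:7][CH-:8][C:4](C(F)(F)F)=[CH2:6])cc1>>COC(=O)c1ccc([C:9]2=[N:7][CH:8]=[C:4](C(F)(F)F)[CH2:6]2)cc1`. On the left, C9 carries a benzene ring with a methyl ester para to it, and C9 is triple-bonded to N7. N7 has a formal positive charge. It is joined to C8, a carbon with one hydrogen and a formal negative charge. C8 is joined to C4, which holds the trifluoromethyl group and a double bond to C6, a methylene end. So the chain runs C9, N7, C8, C4, C6, with the two formal charges on the neighbours N7 and C8.

On the right, the two ends of that chain are joined. The product holds a five-membered ring and carries no formal charges. The aryl group stays on C9 and the trifluoromethyl group stays on C4. The ester reads the same on both sides of the scheme.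

Now the bookkeeping. One bond forms, C9-C6, and it closes the ring. C9-N7 goes from a triple bond to a double bond as drawn. C4-C6 drops to a single bond. C8-C4 rises to a double bond. C8-N7 is drawn as a single bond on both sides.

As drawn, from left to right, this step is a 1,5-electrocyclisation of a C-vinyl nitrile ylide.

What I want to follow along the path is the one new bond. Unless something else is named, an energy here is an electronic energy at B3LYP-D3(BJ)/def2-SVP in the gas phase and a barrier is counted from the minimum at the reactant end of the path. Bond orders are Wiberg bond orders in the IAO basis. The path runs in one stage.

The pair to watch is C9 and C6, the two ends of the chain. 1% into the stretch of the path in which the bonds change, the electronic energy at B3LYP-D3(BJ)/def2-SVP in the gas phase stands at 8.7 kcal/mol above the minimum at the reactant end of the path; C9-C6 is 2.78 Å long (bond order 0.14).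

Where does the transition state lie? The transition state comes at 31% of the stretch of the path in which the bonds change.

How high is the climb to it? The calculation finds a barrier that comes to 11.6 kcal/mol in electronic energy above the minimum at the reactant end of the path at B3LYP-D3(BJ)/def2-SVP in the gas phase. Alongside that stands a barrier that comes to 9.7 kcal/mol in electronic energy above the minimum at the reactant end of the path at ωB97M-V/def2-TZVP//B3LYP-D3(BJ)/def2-SVP in the gas phase.

How far has the bond change come at that point? Judged by how far the bond change has come at the transition state, 25% (under 40% early, over 60% late), the transition state is early; the per cent of the stretch says where it lies on the way, which is another measure.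

Where on the path does C9-C6 reach the middle of its change? C9-C6 reaches half of its change at 49% of the stretch of the path in which the bonds change.

Back to the new bond, C9-C6: 96% into the stretch of the path in which the bonds change, the electronic energy at B3LYP-D3(BJ)/def2-SVP in the gas phase stands at 25.9 kcal/mol below the minimum at the reactant end of the path; C9-C6 is 1.69 Å long (bond order 0.94). From the point at 96% of that stretch the energy has 18.8 kcal/mol yet to fall to the minimum at the product end of the path. For the whole step the calculation has a -44.7 kcal/mol reaction energy in electronic energy between the minima at the two ends of the path at B3LYP-D3(BJ)/def2-SVP in the gas phase. With the geometries unchanged, a better level, ωB97M-V/def2-TZVP, gives this step a reaction energy of -52.6 kcal/mol.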